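Which groups sit at the reacting atoms of `C[C:8](=[O:9])[C:2](C(F)(F)F)=[C:1](C)[CH3:5]>>C/[C:8]([OH:9])=[C:2](\C(F)(F)F)[C:1](C)=[CH2:5]`? In the reactant, the carbonyl carbon C8 bears a methyl group and the oxygen O9, and it is joined to C2. C2 bears the trifluoromethyl group and is double-bonded to C1. C1 bears two methyl groups, and one of them, C5, carries the hydrogen H5.

The step drawn here, read from left to right, is a [1,5] sigmatropic shift of hydrogen from a methyl group, cis to the carbonyl group, to the oxygen of an enone or enal, giving a dienol.

Which bonds to hydrogen change? H5-C5 breaks and H5-O9 forms. The hydrogen starts on a carbon and ends on an oxygen, and the chain between them runs through C1, C2 and C8.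

What happens along that chain? C5-C1 rises to a double bond, and C2-C8 rises to a double bond. C1-C2 drops to a single bond, and C8-O9 drops to a single bond.

What is new in the product? It has a hydroxyl group on C8 and a methylene end on C1. Across the C2-C8 double bond, the drawing puts the hydroxyl group on the same side as C1, and the methyl group on C8 on the same side as the trifluoromethyl group.

Both barriers are electronic energies in the gas phase, counted from the reactant at its lowest located minimum, on geometries from B3LYP-D3(BJ)/def2-SVP.

This step's barrier is 25.8 kcal/mol at M06-2X/def2-TZVP and 26.1 kcal/mol at ωB97M-V/def2-TZVP: it moves by +0.3 kcal/mol. In its class 225 steps are computed alike, median move +0.5 kcal/mol; between +0.2 kcal/mol and +0.8 kcal/mol fall eight of ten moves: this step lies inside that span. What carries over to a next step computed alike is the barrier at M06-2X/def2-TZVP plus the class's median, with an allowance of 0.3 kcal/mol, as an estimate of the barrier at ωB97M-V/def2-TZVP: it held in eight of ten or more of these steps. Taken as it is, this step's barrier at M06-2X/def2-TZVP misses the one at ωB97M-V/def2-TZVP by 0.3 kcal/mol; adding the median gives 26.3 kcal/mol and leaves 0.2 kcal/mol: within the allowance. This step belongs to the 225 steps counted.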